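At the reactant end of the path, before any bond has started to change, the whole step can be laid out from its structures: `COC(=O)[C:4]1=[C:6](Br)[C@@H:8]2CC[C@H:3]1[C:7]2=[O:9]>>COC(=O)[C:4]1=[CH:3]CC[CH:8]=[C:6]1Br.[C-:7]#[O+:9]`. The step drawn here, read from left to right, is a cheletropic loss of carbon monoxide from a cyclic ketone to a diene.

The reactant, `COC(=O)[C:4]1=[C:6](Br)[C@@H:8]2CC[C@H:3]1[C:7]2=[O:9]`, is a bridged bicyclic ketone with seven ring carbons. Six of them form a six-membered ring: C3, C4, C6, C8 and two methylene carbons. The seventh, the carbonyl carbon C7, spans that ring as a one-atom bridge, bonded to C3 and to C8. Two five-membered rings pass through C7: one runs through C4 and C6, the other through the two methylene carbons. C3 and C8 are the bridgeheads. C3 is bonded to C4, to C7, to a methylene carbon and to one hydrogen. C8 is bonded to C6, to C7, to the other methylene carbon and to one hydrogen. C4 and C6 are joined by a double bond. C4 bears the methyl ester group, and C6 bears bromine. The two bridgeheads therefore have different neighbours: C3 stands next to the ester-bearing carbon, and C8 stands next to the bromine-bearing carbon. C7 carries the carbonyl oxygen O9 and no other substituent.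

The products are the diene `COC(=O)[C:4]1=[CH:3]CC[CH:8]=[C:6]1Br` and carbon monoxide, `[C-:7]#[O+:9]`. Two bonds break, C8-C7 and C3-C7, and both belong to the carbonyl carbon. With them the bridge is lost, and C7 leaves with O9 as one molecule. No bond forms between atoms that start out unbonded. The remaining changes are changes of bond order within bonds already present. C8-C6 rises to a double bond, and C4-C3 rises to a double bond. C6-C4 drops to a single bond. C7-O9 is drawn double in the ketone and triple in carbon monoxide. The six-membered ring stays intact as a ring of the same six carbons. In the diene, the ester group still stands on C4 and bromine on C6, and these two carbons remain neighbours. C3 and C8 each keep their hydrogen, and the two methylene carbons still link them. The drawn ends name these changes, and they say nothing about the path between them.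

A bond's progress is the share made of its change in Wiberg bond order from end to end of the path; the energies, electronic, in the gas phase, at B3LYP-D3(BJ)/def2-SVP, count from the minimum at the reactant end of the path. 35.4 kcal/mol is the barrier, +9.8 kcal/mol the reaction energy. The saddle point in numbers: C8-C7 2.21 Å (bond order 0.33) and C3-C7 2.04 Å (bond order 0.42). At the saddle point the two breaking bonds have come 59% of their way on the mean; its class, 333 steps computed alike, has a median of 58%, with eight of ten from 56% to 60%: this step lies at the upper edge of that span, within a point of its end. These steps split at their median reaction energy, +28.4 kcal/mol: the less uphill half has its saddle points at a median of 57%, the other half at 58%: within a point of each other: in this class the two halves do not part; this step is of the less uphill half. Taken class by class, 87 classes computed alike: the classes' saddle points lie at a median of 27% in the third with the most downhill median reaction energies (-107.9 kcal/mol to -31.5 kcal/mol), 39% in the middle third, 51% in the third at the uphill end (-9.5 kcal/mol to +39.7 kcal/mol); this step's class, at +28.4 kcal/mol, belongs to the last third; for related steps textbooks know this direction, the more downhill the earlier the saddle point, as the Hammond postulate. A next step of this step's class has 2 points to allow for around the class's median: eight of ten or more of its steps keep within that.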